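`O=c1o[cH:8][cH:1][cH:6][c:4]1C(F)(F)F.CC(C)(C)[C:2]#[CH:5]`

Which bonds have to be made and broken, C4-C2 and C8-C5 among them, when these two molecules become one: `O=c1o[cH:8][cH:1][cH:6][c:4]1C(F)(F)F.CC(C)(C)[C:2]#[CH:5]>>CC(C)(C)[C:2]1=[CH:5][C@H:8]2OC(=O)[C@:4]1(C(F)(F)F)[CH:6]=[CH:1]2`?

The step drawn here, read from left to right, is a Diels-Alder reaction of a 2-pyrone with an alkyne.

Two bonds have to be made, and both are new on the product side: C4-C2 forms, and C8-C5 forms. Neither side shows a bond broken outright; what goes is bond order between atoms that stay joined. On the left stand two molecules. One is the pyrone, a six-membered ring that holds one oxygen atom and a lactone carbonyl group, drawn here with double bonds at C4-C6 and C1-C8. The other is a terminal alkyne with its triple bond at C2-C5.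

In the product, C2-C5 drops to a double bond. In the former pyrone ring, C4-C6 drops to a single bond, C1-C8 drops to a single bond, and C6-C1 rises to a double bond.

Now the reacting atoms. C4 carries the trifluoromethyl group and the carbonyl carbon of the lactone, while C8 carries a hydrogen and the ring oxygen. On the alkyne, C2 carries the tert-butyl group and C5 carries a hydrogen. The new bonds therefore join the carbon bearing the trifluoromethyl group to the carbon bearing the tert-butyl group, and the carbon bearing the ring oxygen to the terminal alkyne carbon.

The right side holds one molecule, a bridged bicyclic lactone with three bridges of two atoms each. C4 and C8 are its bridgeheads, and both are drawn as stereocentres.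

A single level serves throughout, B3LYP-D3(BJ)/def2-SVP in the gas phase, for geometries and harmonic frequencies too; in this class two molecules become one; each reaction energy is the difference between the separate, relaxed molecules of the two sides: what the product side has, less what the reactant side has; each species counts as an ideal gas at 1 atm, 298.15 K.

The electronic reaction energy of this step, -31.2 kcal/mol, becomes -12.0 kcal/mol in free energy: the correction amounts to +19.2 kcal/mol.

The entropy term alone comes to +16.2 kcal/mol: the product is one molecule where two moved and turned freely, and that motion is now vibration; beside the entropy term stands +3.0 kcal/mol of zero-point energy and thermal enthalpy.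

For the 22,021 computed steps of whatever class in which two molecules become one, the largest with 28 non-hydrogen atoms, the median correction is +18.1 kcal/mol, four in five from +16.1 kcal/mol to +19.7 kcal/mol; for a similar step of a class not counted here: add 18.1 kcal/mol to its electronic reaction energy; margin 2.0 kcal/mol. The margin is too narrow for some kinds of joining, though, whose correction is only about 15 kcal/mol.

Among 389 counted steps of this class the median correction is +18.1 kcal/mol; +16.6 kcal/mol to +18.9 kcal/mol holds four in five; the step told here stands over that range.

With the class known, add 18.1 kcal/mol to a further step's electronic reaction energy to get the one in free energy, with a margin of 1.5 kcal/mol, as far as that range reaches from the median; the margins told here describe the correction's spread, not the reaction energy's accuracy.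

For this step the count of molecules alone leads to -13.1 kcal/mol, the calculation to -12.0 kcal/mol: a gap of 1.1 kcal/mol, inside the count's margin of 2.0 kcal/mol.

With the class's median instead, -31.2 kcal/mol plus 18.1 kcal/mol makes -13.1 kcal/mol, 1.1 kcal/mol away from the computed -12.0 kcal/mol, inside the class's margin of 1.5 kcal/mol; the two estimates are equally close; a step beyond the end of the class's range that lies nearer the median can still lie inside the class's margin, which is that range's longer side.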